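How high is the barrier of this step, and what can be read from the structures before any energy is named? The answer starts with the drawing, where an aryl iodide meets a copper complex: `COc1cc(N2C(=O)OC(=C(C)C)C2=O)c(F)c[c:3]1[I:4].[Cu:1]<-1([N:2]2C(=O)CCC2)<-[n]2ccccc2-c2[n]1cccc2>>[Cu:1]<-1([N:2]2CCCC2=O)([c:3]2cc(c(N3C(OC(C3=O)=C(C)C)=O)cc2OC)F)([I:4])<-[n]2ccccc2-c2[n]1cccc2`

The source of both energies and geometries is OrbMol v2, a neural network potential.

In the drawing an arrow marks a bond for which the ligand gives both electrons. In the starting complex Cu1 holds bipyridine and a deprotonated pyrrolidinone. The bipyridine consists of two six-membered pyridine rings joined by a carbon-carbon bond, and both of its nitrogens sit on Cu1. The pyrrolidinone is a five-membered ring, attached to Cu1 through N2, with a carbonyl carbon bonded to N2.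

The step is an oxidative addition of an aryl halide to a neutral copper complex.

The aryl ring holds I4 on C3 and a methoxy group on the neighbouring ring carbon. It also holds a fluorine and, on the next ring carbon, the nitrogen of a second five-membered ring. That ring contains an oxygen and two carbonyl carbons, and its remaining carbon is double-bonded to a carbon with two methyl groups. In the drawing Cu1-C3 and Cu1-I4 form, and C3-I4 breaks. The bipyridine and the pyrrolidinone stay on Cu1 from start to end, and the groups on the aryl ring keep their places.

The drawing leaves several matters open. Do the two partners lie together or apart at the start? At the start the two molecules lie together as one complex. Does the aryl halide already sit on the metal? The aryl halide is not yet bound to Cu1 at the start, and its approach is part of the climb. Which spin pairing do the points carry? All three points were computed with paired spins, as a singlet.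

The other steps of the cycle were not calculated.

How far apart are C3 and I4 at each point? C3-I4 is 2.08 Å in the starting form, 2.38 Å at the top of the barrier and 3.03 Å in the final form. How near do C3 and I4 come to Cu1? At the top of the barrier Cu1-C3 is 2.09 Å, in the final form 1.90 Å. Cu1-I4 is 2.53 Å at the top of the barrier and 2.49 Å in the final form. What angle do these atoms make at the metal? At the top of the barrier the angle C3-Cu1-I4 is 61°, in the final form 86°. Where does N2 stand as C3 arrives? At the top of the barrier Cu1-N2 is 1.96 Å, in the final form 1.89 Å. The angle N2-Cu1-C3 is 89° at the top of the barrier and 83° in the final form.

What does the climb cost, and where does the step end?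

OrbMol v2 approximates ωB97M-V/def2-TZVPD; a small network trained at that level on like steps corrected its electronic energies.

Zero-point energy is left out of the electronic energies.

The measure is gas-phase electronic energy, from the starting form, unless noted.

The barrier is a climb of 26.0 kcal/mol in electronic energy to the saddle point.

One conformer and arrangement of the partners was followed, and a lower one may exist.

The answer adds 24.1 kcal/mol as the free energy of activation at 298 K and one atmosphere (low modes after Grimme).

The correction enters the electronic energy only, and the thermal terms are the potential's own.

The step ends 20.7 kcal/mol above its start in electronic energy. The free energy of the step at 298 K comes to 17.4 kcal/mol. The answer closes with 5.3 kcal/mol in electronic energy for the reverse step. At the end of this step one nitrogen of the chelating ligand is held only loosely by copper.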